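The question asks how high the barrier of the step `C[NH:7]/[C:3](N)=[CH:5]\[CH:9]=O>>C[NH:7][CH:9]=O.N[C:3]#[CH:5]` is and how far that number differs from level to level.

The ring in which the bonds change has four atoms at the saddle point: N7, C3, C5 and C9. One bond forms, N7-C9, and two break, C9-C5 and N7-C3. C3-C5 is drawn double in the reactant and triple in the product. Read from the structures, the reactant has N7 on C3, with its methyl group, and C3 also carries the amino group. C5 carries one hydrogen and C9, and C9 carries the oxygen. On the product side, N7 stands on C9 in `CNC=O`, and the amino group stays on C3 in `C#CN`. The nitrogen has changed carbons, and the carbon with the oxygen has gone with it, away from the chain.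

The saddle point and the minima on both sides were optimised at B3LYP-D3(BJ)/def2-SVP. Every other level is a single point on those geometries. Two things are open. How high is the saddle point at the level of the geometries, and what do the other levels give for it? Unless something else is named, an energy here is an electronic energy at B3LYP-D3(BJ)/def2-SVP in the gas phase, and a barrier is counted from the minimum at the reactant end of the path. The climb to the saddle point comes out as a barrier of 95.0 kcal/mol in electronic energy above the minimum at the reactant end of the path at B3LYP-D3(BJ)/def2-SVP in the gas phase. The names of the other levels suggest an order: the dispersion term taken away, then the two levels with another functional and another basis set. The first of these gives a barrier of 94.6 kcal/mol in electronic energy above the minimum at the reactant end of the path at B3LYP/def2-SVP//B3LYP-D3(BJ)/def2-SVP in the gas phase. The second gives a barrier of 93.1 kcal/mol in electronic energy above the minimum at the reactant end of the path at M06-2X/def2-TZVP//B3LYP-D3(BJ)/def2-SVP in the gas phase. The third gives a barrier of 92.4 kcal/mol in electronic energy above the minimum at the reactant end of the path at ωB97M-V/def2-TZVP//B3LYP-D3(BJ)/def2-SVP in the gas phase.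

What separates the two ends of the path? For the level of the geometries, the answer is a reaction energy in electronic energy between the minima at the two ends of the path at B3LYP-D3(BJ)/def2-SVP in the gas phase that comes to 49.3 kcal/mol. The next level in the same order gives a reaction energy in electronic energy between the minima at the two ends of the path at B3LYP/def2-SVP//B3LYP-D3(BJ)/def2-SVP in the gas phase that comes to 48.1 kcal/mol. Then comes a reaction energy in electronic energy between the minima at the two ends of the path at M06-2X/def2-TZVP//B3LYP-D3(BJ)/def2-SVP in the gas phase that comes to 42.7 kcal/mol. The remaining level gives a reaction energy in electronic energy between the minima at the two ends of the path at ωB97M-V/def2-TZVP//B3LYP-D3(BJ)/def2-SVP in the gas phase that comes to 44.7 kcal/mol.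

How large is each shift of the barrier against the level of the geometries? The dispersion term is the opening case. At B3LYP-D3(BJ)/def2-SVP, in electronic energy, the D3(BJ) dispersion term moves the barrier, counted from the minimum at the reactant end of the path, by 0.4 kcal/mol, which counts as about the same. Two levels with another functional and another basis set remain to be set against it. For the first of the pair, in electronic energy in the gas phase, the change from B3LYP-D3(BJ)/def2-SVP to M06-2X/def2-TZVP//B3LYP-D3(BJ)/def2-SVP lowers the barrier, counted from the minimum at the reactant end of the path, by 1.9 kcal/mol. For the second, in electronic energy in the gas phase, the change from B3LYP-D3(BJ)/def2-SVP to ωB97M-V/def2-TZVP//B3LYP-D3(BJ)/def2-SVP lowers the barrier, counted from the minimum at the reactant end of the path, by 2.6 kcal/mol.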